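Drawn as `C[N+:8](C)([CH2:7][CH3:4])[CH-:5]c1ccco1>>[CH2:4]=[CH2:7].C[N:8](C)[CH2:5]c1ccco1`, the 2-furyl member has a positively charged nitrogen, N8, that bears two methyl groups, an ethyl group and the negatively charged carbon C5. The 4-cyanophenyl member starts from `[CH3:4][CH2:7][N+:8](C)(C)[CH-:5][c:1]1ccc(C#N)cc1`, with the same nitrogen and the same ethyl group. In both, H4-C5 forms, H4-C4 breaks and C7-N8 breaks, and C4-C7 rises to a double bond. Ethylene leaves beside a neutral tertiary amine. The one group that differs stands on C5, an atom that gains a bond: a 2-furyl ring in one member and a 4-cyanophenyl ring in the other.

From these structures the forecaster expected the ring to act mainly on the carbanion of the reactant. The forecaster reasoned that the 4-cyanophenyl group would spread the charge of C5 through the benzene ring onto the cyano nitrogen. It reasoned that this stabilisation would be largely forfeited at the transition state, where C5 would pyramidalise. A reactant stabilised in this way should start low and have further to climb. The forecaster expected the 2-furyl group to accept charge from C5 only modestly. The forecaster concluded that the 2-furyl member would have the lower barrier, and it also judged how wide the gap would be.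

Energies are given in electronic energy at ωB97M-V/def2-TZVP//B3LYP-D3(BJ)/def2-SVP in the gas phase, unless something else is named, and a barrier is counted from the reactant at its lowest located minimum. The blind forecast that the 2-furyl member would have the lower barrier holds: the barrier in electronic energy above the reactant at its lowest located minimum at ωB97M-V/def2-TZVP//B3LYP-D3(BJ)/def2-SVP in the gas phase for the 2-furyl member, 20.8 kcal/mol, is lower than that for the 4-cyanophenyl member, 22.3 kcal/mol. On the width of the gap, the blind forecast of 4.0 kcal/mol for the gap by which the 2-furyl member would lie below the other, both barriers taken in electronic energy above the reactant at its lowest located minimum at ωB97M-V/def2-TZVP//B3LYP-D3(BJ)/def2-SVP in the gas phase, came out 2.5 kcal/mol too large. From one member to the other, the barrier in electronic energy above the reactant at its lowest located minimum at ωB97M-V/def2-TZVP//B3LYP-D3(BJ)/def2-SVP in the gas phase of the 4-cyanophenyl member lies 1.5 kcal/mol above that of the 2-furyl member.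

By bond order is meant the Wiberg bond order in the IAO basis, by charge the IAO charge, at B3LYP-D3(BJ)/def2-SVP. The varied group stands on C5. The bond to ask about then is H4-C5, the one that forms there. The share of its change in bond order that H4-C5 has made at the transition state of the 4-cyanophenyl member, 30%, is larger than that at the transition state of the 2-furyl member, 24%. At the other end of the moving hydrogen, the share of its change in bond order that H4-C4 has made at the transition state of the 4-cyanophenyl member, 34%, is larger than that at the transition state of the 2-furyl member, 27%. Within each member, at the transition state of the 2-furyl member, H4-C4 and H4-C5 are about equally far along, and H4-C4 and H4-C5 are about equally far along at the transition state of the 4-cyanophenyl member.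

C7-N8 remains to be placed. C7-N8 is further along than H4-C5 at the transition state of the 2-furyl member, and at the transition state of the 2-furyl member, C7-N8 is further along than H4-C4. At the transition state of the 4-cyanophenyl member, H4-C5 is less advanced than C7-N8, and at the transition state of the 4-cyanophenyl member, H4-C4 is less advanced than C7-N8. Across the pair, the two members are about the same in the share of its change in bond order that C7-N8 has made, the charge on H4, the charge on C4 and the charge on C7, all at the transition state.

Two charges at the transition state remain. On the carbon that carries the varied group, the charge on C5 at the transition state of the 2-furyl member, -0.21 e, is more negative than that at the transition state of the 4-cyanophenyl member, -0.18 e. On the nitrogen, the charge on N8 at the transition state of the 2-furyl member, -0.05 e, is more positive than that at the transition state of the 4-cyanophenyl member, -0.08 e.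

For the whole step, the reaction energy in electronic energy between the separate, relaxed molecules of the two sides at ωB97M-V/def2-TZVP//B3LYP-D3(BJ)/def2-SVP in the gas phase for the 2-furyl member, -24.9 kcal/mol, is lower than that for the 4-cyanophenyl member, -22.9 kcal/mol. Returning to the barriers, the barrier in electronic energy above the reactant at its lowest located minimum at B3LYP-D3(BJ)/def2-SVP in the gas phase for the 4-cyanophenyl member, 13.2 kcal/mol, is higher than that for the 2-furyl member, 10.0 kcal/mol.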